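Which bonds have to be made and broken when `COc1ccccc1[CH2:2][CH2:9][O:5][C:3](SC)=[S:4]>>COc1ccccc1[CH:2]=[CH2:9].CS[C:3](=[O:5])[SH:4]` is read from left to right?

One bond forms, H2-S4, and two break, H2-C2 and C9-O5. The step drawn here, read from left to right, is a Chugaev elimination.

Take the left side. The single reactant, `COc1ccccc1[CH2:2][CH2:9][O:5][C:3](=[S:4])SC`, has a benzene ring with a methoxy group on one ring carbon and, on the neighbouring ring carbon, a chain of two carbons. C2 is the chain carbon bonded to the ring, and it holds H2, a second hydrogen and C9. C9 holds two hydrogens and O5. O5 links C9 to C3, a carbon that also bears a methylthio group and is double-bonded to S4, and S4 holds no hydrogen on this side.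

Now the right side, which has two molecules. One of them, `[CH2:9]=[CH:2]c1ccccc1OC`, is a benzene ring with a methoxy group and, on the neighbouring ring carbon, a vinyl group. In that vinyl group, C2-C9 rises to a double bond, and C9 is a terminal methylene carbon. The other molecule, `CS[C:3](=[O:5])[SH:4]`, is built around C3. O5 has left C9 and is bonded to C3 alone, and O5-C3 rises to a double bond. C3-S4 drops to a single bond. H2 passes from C2 to S4, which makes S4 a thiol sulfur on C3. In the transition state the reacting atoms form a ring of six atoms: H2, C2, C9, O5, C3 and S4.

All energies are electronic energies in the gas phase; both levels are run on one set of geometries, from B3LYP-D3(BJ)/def2-SVP; reaction energies are differences between the separate, relaxed molecules of the two sides. For this step the calculation gives a reaction energy of 13.6 kcal/mol at M06-2X/def2-TZVP and of 13.3 kcal/mol at ωB97M-V/def2-TZVP; that is a shift of -0.3 kcal/mol. Within the class, over 148 counted steps, the same change of level shifts the reaction energy by -0.8 kcal/mol in the median, by -1.5 kcal/mol to -0.3 kcal/mol in eight of ten; this step is among those counted and lies at the upper end of that span. For a further step in this class, the estimate of the reaction energy at ωB97M-V/def2-TZVP is the value at M06-2X/def2-TZVP less 0.8 kcal/mol, usually to within 0.7 kcal/mol (how far the span above reaches from its median); that margin is on the change of level alone. For this step the rule yields 13.6 kcal/mol less 0.8 kcal/mol, that is 12.8 kcal/mol, where ωB97M-V/def2-TZVP gives 13.3 kcal/mol, a gap of 0.5 kcal/mol, inside the margin.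

How often such an estimate holds was counted on some computed cases of the class; for further cases it may hold less often.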